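The problem as it is set. Given the reaction `C[C-:1](C#N)[NH+:6]=[CH2:5].C[CH3:9]>>C[CH:1](C#N)[NH:6][CH2:5][CH2:9]C`, how high is the barrier, and what is the reaction energy? The convention for the answer is this: what follows is electronic energy at B3LYP-D3/TZVP in the gas phase wherever nothing else is named, with each barrier counted from the separate reactants, each as the data set optimised it on its own. Bond orders and charges are ours, at B3LYP-D3(BJ)/def2-SVP on the geometries of the RGD1 data set; the energies are that set's own, at B3LYP-D3/TZVP; the set assigned the saddle point to this reaction with a trained classifier, and it reports no path followed from it at a DFT level.

I begin with the structures. One reactant is `[CH2:5]=[NH+:6][C-:1](C)C#N`. I read its formal charges off the drawing: C1 carries the negative charge, N6 the positive one, and C5 is a methylene end drawn with a double bond to N6. C1 also bears a methyl group and a cyano group. The other reactant is `CC`, which has only single bonds. The product is one molecule, `CCCNC(C)C#N`, and no formal charge is left in it.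

Which bonds change? I compare the two sides atom by atom. C9-H9 breaks. C1-H9 forms. C5-C9 forms. C5-N6 drops to a single bond. I commit to that list.

What shape does the saddle point have? I count the reacting atoms: C1, H9, C9, C5, N6. They close a ring of five atoms. One carbon of the alkane gives up its hydrogen and takes a new carbon neighbour, all in one step as drawn.

Where does the hydrogen sit? The forecaster reasoned that the alkane offers nothing to help its own bond to hydrogen open. It reasoned that this bond should have to stretch a good deal before C1 could accept H9. The forecaster thought that the cyano group would mute the pull of C1. It expected the hydrogen to stand roughly between its two carbons, and it expected the new bond to be the slightly longer of the two.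

The geometry at the saddle point shows 1.40 Å for C1-H9 and 2.37 Å for C5-C9 and 1.42 Å for C9-H9 at the transition state. On the forming bond to hydrogen: the forecast of 1.42 Å for C1-H9 came out 0.02 Å too long, which counts as a hit. On the breaking bond to hydrogen: the forecast of 1.38 Å for C9-H9 came out 0.04 Å too short, which counts as a hit.

How far has each bond come? I need a convention here: charges are IAO charges and bond orders are Wiberg bond orders in the IAO basis, at B3LYP-D3(BJ)/def2-SVP on the data set's geometries. The hydrogen transfer shows a C1-H9 bond order of 0.46 at the transition state and a C9-H9 bond order of 0.46. For the new carbon-carbon contact, the bond order of C1-H9 at the transition state, 0.46, is larger than that of C5-C9, 0.39. As shares of the whole change: C1-H9 has made 51% of its change in bond order at the transition state, C9-H9 has made 52% of its change in bond order, and C5-C9 has made 39% of its change in bond order. The bond to nitrogen has a C5-N6 bond order of 1.36. As an overall measure, on average the three forming and breaking bonds stand at 48% of their change in bond order, and the transition state is central. The calculation also gives a synchronicity of 0.91 at the transition state.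

Now the height. The forecaster argued that the charged reactant would have to do essentially all the work. It expected the barrier to be high for that reason, above what the same reactant would need with an alkene.

The calculation gives a 45.3 kcal/mol barrier in electronic energy at B3LYP-D3/TZVP in the gas phase (above the separate reactants, each as the data set optimised it on its own). On the barrier: the blind forecast of 36.0 kcal/mol for the barrier in electronic energy at B3LYP-D3/TZVP in the gas phase (above the separate reactants, each as the data set optimised it on its own) came out 9.3 kcal/mol too low.

What about the two sides? Two molecules with one pair of formal charges stand against one neutral amine. For this the calculation gives a reaction energy of -31.9 kcal/mol in electronic energy at B3LYP-D3/TZVP in the gas phase (between the molecules of the two sides, each as the data set optimised it on its own). For the way back it gives a reverse barrier of 77.2 kcal/mol in electronic energy at B3LYP-D3/TZVP in the gas phase (above the product as the data set optimised it on its own).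

Answer: a barrier of 45.3 kcal/mol in electronic energy at B3LYP-D3/TZVP in the gas phase (above the separate reactants, each as the data set optimised it on its own); a reaction energy of -31.9 kcal/mol in electronic energy at B3LYP-D3/TZVP in the gas phase (between the molecules of the two sides, each as the data set optimised it on its own).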